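`C[Si:7](C)(C)[N:1]1CCC[C:4]1=[O:8]`

Student: What does a trifluoroacetyl group on the ring do to the move of the silicon from nitrogen to oxygen?

Tutor: Let us begin with the bonds. Si7-O8 forms and Si7-N1 breaks, while N1-C4 rises to a double bond and C4-O8 drops to a single bond. The trimethylsilyl group moves from N1 to O8, and C4 stands between those two atoms. Here is the hydrogen member, `C[Si:7](C)(C)[N:1]1CCC[C:4]1=[O:8]>>C[Si:7](C)(C)[O:8][C:4]1=[N:1]CCC1`, and here is the trifluoroacetyl member, `C[Si:7](C)(C)[N:1]1CC[C@@H](C(=O)C(F)(F)F)[C:4]1=[O:8]>>C[Si:7](C)(C)[O:8][C:4]1=[N:1]CC[C@H]1C(=O)C(F)(F)F`.

The ring has five atoms in both molecules. They differ at one place: the ring carbon bonded to C4 carries a hydrogen in the one and a trifluoroacetyl group in the other. So the change sits next to a reacting atom, and on neither Si7-O8 nor Si7-N1.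

Three things are open. Does the barrier change, and in which direction? How far have Si7-O8 and Si7-N1 each come at the transition state? Where does each member end?

Take the barrier. Throughout, barriers are counted from the reactant at its lowest located minimum; unless something else is named they are given in electronic energy, in the gas phase, at ωB97M-V/def2-TZVP//B3LYP-D3(BJ)/def2-SVP. For our two molecules, from the hydrogen member to the trifluoroacetyl member the barrier in electronic energy above the reactant at its lowest located minimum at ωB97M-V/def2-TZVP//B3LYP-D3(BJ)/def2-SVP in the gas phase goes up by 1.7 kcal/mol, from 24.2 kcal/mol to 25.9 kcal/mol.

Now look at the transition state of each member, one bond at a time. C4 carries O8, and C4 is the neighbour of the changed carbon. The bond to ask about is Si7-O8, and then Si7-N1, with N1 bonded to that same C4. How far has each come, and how evenly do they change? To count progress, the bond orders are of Wiberg's kind, in the IAO basis, at B3LYP-D3(BJ)/def2-SVP. On these measures, the two members are about the same in the mean share of their change in bond order that the two forming and breaking bonds have made, the share of its change in bond order that Si7-O8 has made, the share of its change in bond order that Si7-N1 has made and the synchronicity, all at the transition state.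

And where does the saddle point sit along the path? The transition state is central in both members.

Now the end of the step, with the silicon on O8 and the double bond between N1 and C4. Comparing the two members there, the reaction energy in electronic energy between the separate, relaxed molecules of the two sides at ωB97M-V/def2-TZVP//B3LYP-D3(BJ)/def2-SVP in the gas phase for the hydrogen member, 4.3 kcal/mol, and that for the trifluoroacetyl member, 4.0 kcal/mol, are about the same.

Set beside the two barriers from the start, the barrier in electronic energy above the reactant at its lowest located minimum at B3LYP-D3(BJ)/def2-SVP in the gas phase for the trifluoroacetyl member, 29.2 kcal/mol, is higher than that for the hydrogen member, 27.6 kcal/mol.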